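Both paths start from the same two molecules, the ketene `CC(C)C[C:8]([C:7](C)=[O:3])=[C:6]=[O:2]` and propyne `C[C:9]#[CH:10]`. In the ketene, C8 carries the isobutyl group and links two carbons: C7, which bears a methyl group and the oxygen O3, and C6, the ketene carbon, which bears O2. In propyne, C9 carries the methyl group and C10 the hydrogen. On either path O3 and C6 are the two atoms that reach out to the alkyne, each to a different alkyne carbon, and two new bonds form in the same step. Each product is a six-membered ring with one oxygen in the ring and a carbonyl group outside it. Each ring also keeps the isobutyl group and two methyl groups.

What differs is which end of the alkyne goes where. On the substituted carbon at ketene carbon path, `CC(C)C[C:8]([C:7](C)=[O:3])=[C:6]=[O:2].C[C:9]#[CH:10]>>CC(C)C[c:8]1[c:7](C)[o:3][cH:10][c:9](C)[c:6]1=[O:2]`, O3-C10 and C6-C9 form, and the methyl-bearing C9 ends up bonded to the ketene carbon. The ring product there is `Cc1occ(C)c(=O)c1CC(C)C`. On the substituted carbon at acyl oxygen path, `CC(C)C[C:8]([C:7](C)=[O:3])=[C:6]=[O:2].C[C:9]#[CH:10]>>CC(C)C[c:8]1[c:7](C)[o:3][c:9](C)[cH:10][c:6]1=[O:2]`, O3-C9 and C6-C10 form, and C9 ends up bonded to the acyl oxygen O3. That gives `Cc1cc(=O)c(CC(C)C)c(C)o1`. From here on I call these the ketene carbon path and the acyl oxygen path.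

Open points to chase: how long are the new bonds at each transition state, how high is each barrier, how do the two products compare in energy, and where do the two transition states differ in charge? By bond order is meant the Wiberg bond order in the IAO basis, by charge the IAO charge, at B3LYP-D3(BJ)/def2-SVP.

Ketene carbon path: O3 meets the hydrogen-bearing carbon and C6 meets the methyl-bearing one. The optimised structure has lengths of 2.18 Å for O3-C10 and 2.08 Å for C6-C9 at the transition state of the substituted carbon at ketene carbon path. Acyl oxygen path: the pairing is swapped, with O3 going to C9 and C6 going to C10. The saddle point there shows lengths of 2.34 Å for O3-C9 and 1.98 Å for C6-C10 at the transition state of the substituted carbon at acyl oxygen path. Where do the two saddle points sit along their paths? The transition state is early in both paths.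

Now the heights of the two saddle points. Unless something else is named, an energy here is an electronic energy at ωB97M-V/def2-TZVP on geometries from B3LYP-D3(BJ)/def2-SVP in the gas phase, and a barrier is counted from the separated molecules. Setting the two side by side, from the substituted carbon at acyl oxygen path to the substituted carbon at ketene carbon path the barrier in electronic energy above the separated molecules at ωB97M-V/def2-TZVP//B3LYP-D3(BJ)/def2-SVP in the gas phase goes up by 4.6 kcal/mol, from 22.1 kcal/mol to 26.7 kcal/mol. The substituted carbon at acyl oxygen path is favoured over the substituted carbon at ketene carbon path, of the paths computed.

Next the two products, whose rings carry the same groups at different positions. The reaction energy in electronic energy between the separate, relaxed molecules of the two sides at ωB97M-V/def2-TZVP//B3LYP-D3(BJ)/def2-SVP in the gas phase on the substituted carbon at ketene carbon path, -57.7 kcal/mol, is higher than that on the substituted carbon at acyl oxygen path, -59.8 kcal/mol.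

Next question: what sets the two transition states apart? O3 bonds to the alkyne on both paths, and its charge is the place to start. The charge on O3 at the transition state of the substituted carbon at ketene carbon path, -0.44 e, is more positive than that at the transition state of the substituted carbon at acyl oxygen path, -0.47 e. How about the ketene carbon? The charge on C6 at the transition state of the substituted carbon at acyl oxygen path, 0.41 e, and that at the transition state of the substituted carbon at ketene carbon path, 0.41 e, are about the same. That leaves the alkyne carbons, which trade partners between the paths. The ketene carbon path has a charge of -0.07 e on C10 at the transition state of the substituted carbon at ketene carbon path and a charge of -0.07 e on C9. The acyl oxygen path has a charge of 0.14 e on C9 at the transition state of the substituted carbon at acyl oxygen path and a charge of -0.25 e on C10. And how do the two new bonds of the acyl oxygen path stand against each other? At the transition state of the substituted carbon at acyl oxygen path, O3-C9 is less advanced than C6-C10.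

Final entry, for reading beside the gap above: the barrier in electronic energy above the separated molecules at B3LYP-D3(BJ)/def2-SVP in the gas phase on the substituted carbon at acyl oxygen path, 15.9 kcal/mol, is lower than that on the substituted carbon at ketene carbon path, 20.0 kcal/mol.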